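`CC[N:4]=[N+:6]=[N-:9].CCO[C:2](C)=[CH2:3]`

Start with what sits on the two alkene carbons. In every member C3 is a bare methylene end and C2 carries a methyl group plus the one group that changes, and the other partner is always the same azide with an ethyl group on N4. The ethoxy member as drawn shows all of this: `CC[N:4]=[N+:6]=[N-:9].CCO[C:2](C)=[CH2:3]>>CCO[C@@:2]1(C)[N:9]=[N:6][N:4](CC)[CH2:3]1`.

Two bonds form, N4-C3 and N9-C2, and the reacting atoms make a ring of five atoms at the transition state. In the drawing, C3-C2 drops to a single bond and N4-N6 drops to a single bond. The product is `CCO[C@]1(C)CN(CC)N=N1`, a five-membered ring with three nitrogens in a row.

The varied group stands directly on C2, the carbon that takes up N9. Three of the six put a heteroatom straight on that carbon: oxygen in the ethoxy member `[CH2:3]=[C:2](C)OCC`, nitrogen in the acetamido member `[CH2:3]=[C:2](C)NC(C)=O` and sulfur in the methylsulfonyl member `[CH2:3]=[C:2](C)S(C)(=O)=O`. The other three attach through carbon. The methoxymethyl member `[CH2:3]=[C:2](C)COC` has its oxygen one carbon away from C2, the formyl member `[CH2:3]=[C:2](C)C=O` has a carbon-oxygen double bond on C2, and the cyclopropyl member `C=C(C)C1CC1` has a three-membered ring there.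

What would one expect of these groups from the drawings alone? The forecaster reasoned that a donor on C2 would build up electron density on C3, where N4 would bond. The forecaster expected the lowest barrier from the ethoxy group as the strongest simple donor of the six. The acetamido group should come second because its nitrogen lone pair would be shared with the carbonyl. The formyl group should come third because it would strongly lower the alkene's empty orbital even in what the forecaster mistook for a mismatched orientation; it is in fact the matched one, joining the azide's nucleophilic N4 to this alkene's electrophilic C3. The methylsulfonyl group should come fourth because it would withdraw only inductively (a mistaken premise, as a sulfonyl group is also a π acceptor) and would stand in the way where N9 must bond. The cyclopropyl group should come fifth as a weak donor. The methoxymethyl group should give the highest barrier because it would behave like a plain alkyl group with no useful electronic effect.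

Now to the calculation: unless the sentence names something else, read every energy as electronic energy at ωB97M-V/def2-TZVP on geometries from B3LYP-D3(BJ)/def2-SVP in the gas phase and every barrier as measured from the complex of the two partners. The blind forecast that the barriers would rise in the order the ethoxy member, the acetamido member, the formyl member, the methylsulfonyl member, the cyclopropyl member and the methoxymethyl member does not hold: in rising order of the barrier in electronic energy above the complex of the two partners at ωB97M-V/def2-TZVP//B3LYP-D3(BJ)/def2-SVP in the gas phase: the formyl member, 18.6 kcal/mol; the methylsulfonyl member, 20.2 kcal/mol; the methoxymethyl member, 23.5 kcal/mol; the cyclopropyl member, 25.4 kcal/mol; the acetamido member, 27.4 kcal/mol, and the ethoxy member, 27.4 kcal/mol, about the same. The series spans a range of 8.8 kcal/mol between the lowest and the highest value of the barrier in electronic energy above the complex of the two partners at ωB97M-V/def2-TZVP//B3LYP-D3(BJ)/def2-SVP in the gas phase in the series.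

Next come the reaction energies, starting from a reaction energy of -26.9 kcal/mol in electronic energy between the minima at the two ends of the path at ωB97M-V/def2-TZVP//B3LYP-D3(BJ)/def2-SVP in the gas phase for the ethoxy member. Beside it stands a reaction energy of -27.6 kcal/mol in electronic energy between the minima at the two ends of the path at ωB97M-V/def2-TZVP//B3LYP-D3(BJ)/def2-SVP in the gas phase for the methoxymethyl member. Then comes a reaction energy of -25.7 kcal/mol in electronic energy between the minima at the two ends of the path at ωB97M-V/def2-TZVP//B3LYP-D3(BJ)/def2-SVP in the gas phase for the formyl member. Next is a reaction energy of -26.8 kcal/mol in electronic energy between the minima at the two ends of the path at ωB97M-V/def2-TZVP//B3LYP-D3(BJ)/def2-SVP in the gas phase for the cyclopropyl member. There is also a reaction energy of -25.3 kcal/mol in electronic energy between the minima at the two ends of the path at ωB97M-V/def2-TZVP//B3LYP-D3(BJ)/def2-SVP in the gas phase for the acetamido member. Finally there is a reaction energy of -28.6 kcal/mol in electronic energy between the minima at the two ends of the path at ωB97M-V/def2-TZVP//B3LYP-D3(BJ)/def2-SVP in the gas phase for the methylsulfonyl member. Does the reaction energy go along with the barrier here?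

Among the six members, in five of the nine pairs that differ in both, the lower barrier in electronic energy above the complex of the two partners at ωB97M-V/def2-TZVP//B3LYP-D3(BJ)/def2-SVP in the gas phase goes with the lower reaction energy between the minima at the two ends of the path, in the other four with the higher: the two do not go one way together; in five further pairs the barrier differs though the reaction energy does not.

Now for the bonds themselves. The bond orders are of Wiberg's kind, in the IAO basis, at B3LYP-D3(BJ)/def2-SVP. How far have the two new bonds come at the transition state? The transition state is early in all six members. The two forming bonds have made 35% of their change in bond order on average at the transition state of the formyl member, and the two forming bonds have made 34% of their change in bond order on average at the transition state of the methylsulfonyl member. At the transition state of the ethoxy member, N4-C3 and N9-C2 are about equally far along, and N4-C3 and N9-C2 are about equally far along at the transition state of the acetamido member. How evenly the bonds change has its own figure, with a synchronicity of 0.78 at the transition state of the formyl member set beside a synchronicity of 1.00 at the transition state of the methoxymethyl member.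

Now the lengths, taking the bond to the substituted carbon. In rising order of the length of N9-C2 at the transition state: the cyclopropyl member, 2.18 Å, and the methoxymethyl member, 2.18 Å, about the same; the acetamido member, 2.22 Å, and the ethoxy member, 2.23 Å, and the methylsulfonyl member, 2.24 Å, about the same; the formyl member, 2.33 Å. Does the N9-C2 distance at the transition state go along with the barrier?

Among the six members, in seven of the eleven pairs that differ in both, the lower barrier in electronic energy above the complex of the two partners at ωB97M-V/def2-TZVP//B3LYP-D3(BJ)/def2-SVP in the gas phase goes with the longer N9-C2 distance at the transition state, in the other four with the shorter: the two do not go one way together; in three further pairs the barrier differs though that distance does not.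

Now the N4-C3 distance, at the methylene end. The optimised structures show N4-C3 at 2.12 Å at the transition state of the ethoxy member, N4-C3 at 2.15 Å at the transition state of the methoxymethyl member and N4-C3 at 2.01 Å at the transition state of the formyl member. The remaining three members have N4-C3 at 2.14 Å at the transition state of the cyclopropyl member, N4-C3 at 2.09 Å at the transition state of the acetamido member and N4-C3 at 2.08 Å at the transition state of the methylsulfonyl member. Does the N4-C3 distance at the transition state go along with the barrier?

Among the six members, in eight of the ten pairs that differ in both, the lower barrier in electronic energy above the complex of the two partners at ωB97M-V/def2-TZVP//B3LYP-D3(BJ)/def2-SVP in the gas phase goes with the shorter N4-C3 distance at the transition state, in the other two with the longer; in four further pairs the barrier differs though that distance does not.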